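When someone quotes the barrier of a step, which number do they mean, and how many numbers can one saddle point have?

Let us take one case and read the drawing before any number, as you would with a pencil in hand: `FC(F)(F)c1cccc[n:6]1.CC[S@+:1](C)[CH3:4]>>FC(F)(F)c1cccc[n+:6]1[CH3:4].CC[S:1]C`. On the left, N6 is a ring nitrogen in a ring of six atoms, and it carries no substituent of its own. The ring carbon next to it bears the trifluoromethyl group. S1 carries the formal positive charge and three groups: an ethyl group, a plain methyl group and the methyl group C4. On the right, C4 stands on N6, the positive charge stands on N6, and S1 is the neutral sulfur of a sulfide. So N6-C4 forms and C4-S1 breaks, and each side carries one positive charge.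

The step drawn here, read from left to right, is a bimolecular transfer of an alkyl group from an onium salt to an azine.

What would you expect from these structures alone? The forecaster reasoned that the trifluoromethyl group would pull density out of the ring and make N6 a reluctant partner for the incoming methyl group. The forecaster expected that group to obstruct the approach as well, and to weaken the new bond in the product. The sulfide was thought to depart easily. The forecaster assumed a moderately downhill reaction and a lower barrier for a ring lacking that group. It reasoned that the group would add to that barrier and remove the driving force. The forecaster concluded that the reaction would end slightly uphill.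

Now we need a number, and a number needs a convention: unless something else is named, an energy here is an electronic energy at ωB97M-V/def2-TZVP on geometries from B3LYP-D3(BJ)/ma-def2-SVP (with p functions on hydrogen) in a conductor-like polarizable continuum model of acetonitrile, and a barrier is counted from the separated molecules; the geometries were optimised in that medium too. On that footing the calculation finds a barrier of 28.4 kcal/mol in electronic energy above the separated molecules at ωB97M-V/def2-TZVP//B3LYP-D3(BJ)/ma-def2-SVP (with p functions on hydrogen) in a conductor-like polarizable continuum model of acetonitrile. As for this height, the blind forecast of 27.0 kcal/mol for the barrier in electronic energy above the separated molecules at ωB97M-V/def2-TZVP//B3LYP-D3(BJ)/ma-def2-SVP (with p functions on hydrogen) in a conductor-like polarizable continuum model of acetonitrile lies 1.4 kcal/mol under the calculated value and counts as a hit.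

Keep your eye on one thing from here on: the saddle point stays where it is, and only the way of counting its height moves. The next entry is a barrier of 28.5 kcal/mol in electronic energy with zero-point energy above the separated molecules at ωB97M-V/def2-TZVP//B3LYP-D3(BJ)/ma-def2-SVP (with p functions on hydrogen) in a conductor-like polarizable continuum model of acetonitrile. After it comes a barrier of 29.0 kcal/mol in enthalpy above the separated molecules at ωB97M-V/def2-TZVP//B3LYP-D3(BJ)/ma-def2-SVP (with p functions on hydrogen) in a conductor-like polarizable continuum model of acetonitrile. The step to the next kind of energy brings a barrier of 38.8 kcal/mol in free energy (harmonic, 1 atm) above the separated molecules at ωB97M-V/def2-TZVP//B3LYP-D3(BJ)/ma-def2-SVP (with p functions on hydrogen) in a conductor-like polarizable continuum model of acetonitrile.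

Soft vibrations need a word of their own. The treatment of low modes after Grimme gives each vibration an entropy between that of a harmonic oscillator and that of a free rotor, closer to the rotor the softer the vibration, while zero-point energy and enthalpy stay harmonic. With this treatment the calculation arrives at a barrier of 40.8 kcal/mol in free energy (low modes after Grimme, 1 atm) above the separated molecules at ωB97M-V/def2-TZVP//B3LYP-D3(BJ)/ma-def2-SVP (with p functions on hydrogen) in a conductor-like polarizable continuum model of acetonitrile.

The standard state is one further choice. For the harmonic treatment it yields a barrier of 36.9 kcal/mol in free energy (harmonic, 1 M) above the separated molecules at ωB97M-V/def2-TZVP//B3LYP-D3(BJ)/ma-def2-SVP (with p functions on hydrogen) in a conductor-like polarizable continuum model of acetonitrile. Beside that stands a barrier of 38.9 kcal/mol in free energy (low modes after Grimme, 1 M) above the separated molecules at ωB97M-V/def2-TZVP//B3LYP-D3(BJ)/ma-def2-SVP (with p functions on hydrogen) in a conductor-like polarizable continuum model of acetonitrile.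

So much for the kind of energy. Back with the bare electronic energy, we can vary the level alone: on the geometries optimised at B3LYP-D3(BJ)/ma-def2-SVP (with p functions on hydrogen), the saddle point's and those of the minima on both sides, the barrier in electronic energy above the separated molecules in a conductor-like polarizable continuum model of acetonitrile comes to 21.5 kcal/mol at B3LYP-D3(BJ)/ma-def2-SVP (with p functions on hydrogen), 26.7 kcal/mol at PBE0-D3(BJ)/def2-TZVP, 28.8 kcal/mol at ωB97X-D/def2-TZVP and 28.4 kcal/mol at ωB97M-V/def2-TZVP.

One question remains: where does the step lead? The path carries a reaction energy in electronic energy between the minima at the two ends of the path at ωB97M-V/def2-TZVP//B3LYP-D3(BJ)/ma-def2-SVP (with p functions on hydrogen) in a conductor-like polarizable continuum model of acetonitrile that comes to 3.2 kcal/mol. The geometry's own level gives a reaction energy in electronic energy between the minima at the two ends of the path at B3LYP-D3(BJ)/ma-def2-SVP (with p functions on hydrogen) in a conductor-like polarizable continuum model of acetonitrile that comes to -0.9 kcal/mol. The two sides as free molecules show a reaction energy in electronic energy between the separate, relaxed molecules of the two sides at ωB97M-V/def2-TZVP//B3LYP-D3(BJ)/ma-def2-SVP (with p functions on hydrogen) in a conductor-like polarizable continuum model of acetonitrile that comes to 4.0 kcal/mol. The blind forecast of 1.0 kcal/mol for the reaction energy in electronic energy between the separate, relaxed molecules of the two sides at ωB97M-V/def2-TZVP//B3LYP-D3(BJ)/ma-def2-SVP (with p functions on hydrogen) in a conductor-like polarizable continuum model of acetonitrile lies 3.0 kcal/mol under the calculated value.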